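`C[C@H]1[C@H](S(C)(=O)=O)[C@@H:3]2[CH:4]=[N:5][C@@:8]1(C)[N:1]=[N:2]2`

A methyl group stands on C8 and a methylsulfonyl group on the ring carbon next to C3 in the reaction as drawn, `C[C@H]1[C@H](S(C)(=O)=O)[C@@H:3]2[CH:4]=[N:5][C@@:8]1(C)[N:1]=[N:2]2>>C[C@H]1[C@H](S(C)(=O)=O)[CH:3]=[CH:4][N:5]=[C:8]1C.[N:2]#[N:1]`.

The step drawn here, read from left to right, is a retro-Diels-Alder loss of dinitrogen from the bicyclic adduct of an azine and an alkene.

The reactant, `C[C@H]1[C@H](S(C)(=O)=O)[C@@H:3]2[CH:4]=[N:5][C@@:8]1(C)[N:1]=[N:2]2`, is a bicycle with C3 and C8 as bridgeheads, joined by three bridges of two atoms each: the doubly bonded nitrogen pair N1-N2, the imine unit C4-N5, and two saturated ring carbons, of which one carries the methylsulfonyl group and the other, bonded to C8, a second methyl group. C3 and C4 each carry one hydrogen atom, and C8 carries none. One product, `C[C:8]1=[N:5][CH:4]=[CH:3][C@@H](S(C)(=O)=O)[C@@H]1C`, is a six-membered ring holding one nitrogen atom. The other, `[N:2]#[N:1]`, is dinitrogen, made up of N1 and N2. Two bonds break, C8-N1 and N2-C3, and no bond joins atoms that stand apart in the reactant. C8-N5 rises to a double bond, and C3-C4 rises to a double bond, while C4-N5 drops to a single bond. N1-N2 is drawn triple in dinitrogen. C3 and C8 are stereocentres in the reactant, and neither is one in the six-membered ring.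

The geometries come from B3LYP-D3(BJ)/def2-SVP and stay the same at both levels; the comparison is of electronic energies in the gas phase; a reaction energy is the difference between the separate, relaxed molecules of the two sides.

The reaction energy of this step is -35.0 kcal/mol at B3LYP-D3(BJ)/def2-SVP, -37.6 kcal/mol at ωB97M-V/def2-TZVP; the shift is -2.6 kcal/mol.

In this class, with 538 steps counted, the median shift is -3.1 kcal/mol and eight of ten fall between -3.6 kcal/mol and -2.4 kcal/mol; this step, one of those counted, lies inside that span.

As to a further step of the class, take 3.1 kcal/mol off its reaction energy at B3LYP-D3(BJ)/def2-SVP to estimate the one at ωB97M-V/def2-TZVP, give or take 0.7 kcal/mol, as far as that span reaches from the median; the margin is on the shift between the two levels alone, not on how accurate either level is.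

Worked on this step, -35.0 kcal/mol less 3.1 kcal/mol makes -38.1 kcal/mol; the calculation at ωB97M-V/def2-TZVP has -37.6 kcal/mol; the difference, 0.5 kcal/mol, is inside the margin.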